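`CO[C@@H:7]([O:3][CH:1]=[CH2:5])[CH:8]=[CH2:4]>>CO/[CH:7]=[CH:8]/[CH2:4][CH2:5][CH:1]=[O:3]`

`c1ccc([C@@H:7]([O:3][CH:1]=[CH2:5])[CH:8]=[CH2:4])cc1>>c1ccc(/[CH:7]=[CH:8]/[CH2:4][CH2:5][CH:1]=[O:3])cc1`

The two reactions shown share their class: either one, taken from left to right as drawn, is a Claisen-type [3,3]-sigmatropic rearrangement of an allyl vinyl or allyl aryl ether, sulfide or amine.

A single group separates the two reactions: C7 bears a methoxy group in the methoxy member and a phenyl group in the phenyl member. The left-hand side of each is an open-chain ether. There, O3 links a vinyl unit made of C1 and C5 to C7, and C7 also carries a second vinyl unit, made of C8 and C4, and one hydrogen. The right-hand side of each is an aldehyde, with C1 as the carbonyl carbon and O3 as its oxygen, at the head of an unbranched chain that runs through C5, C4 and C8 to C7. The right-hand side has a new C5-C4 bond, and the O3-C7 bond is gone. C1-O3 rises to a double bond, and so does C7-C8, which is drawn trans. C5-C1 drops to a single bond, and C8-C4 does too. The changed group sits on C7 on both sides, directly on an atom whose bonds change: C7 holds the O3-C7 bond on the left and the C7-C8 double bond on the right. The methoxy group is joined to C7 through its oxygen atom, the phenyl group through a ring carbon.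

In the solvent model no structure is relaxed again: reactants and products stand as optimised in the gas phase; for both members the reaction energy is taken between the reactant and the product, each at its lowest located minimum, right-hand side less left-hand side; neither the kind of energy nor the level changes: each number is an electronic reaction energy at B3LYP-D3(BJ)/def2-SVP; lower means more negative or less positive, and a lower member is named only where the two differ by more than 1.0 kcal/mol. In the gas phase the reaction energy of the methoxy member is -16.9 kcal/mol and that of the phenyl member -20.8 kcal/mol; the phenyl member's reaction energy is the lower of the two, by 3.9 kcal/mol. In a conductor-like polarizable continuum model of toluene the methoxy member shows a reaction energy of -18.1 kcal/mol, the phenyl member one of -21.9 kcal/mol; the two differ by 3.8 kcal/mol, with the phenyl member the lower. Run the phenyl member's reaction forwards and the methoxy member's backwards, on paper: the energy of that exchange is the phenyl member's reaction energy less the methoxy member's. The step from the gas phase to the conductor-like model of toluene changes the reaction energy of the methoxy member by -1.2 kcal/mol and that of the phenyl member by -1.1 kcal/mol; the difference between the two changes by 0.1 kcal/mol, from -3.9 kcal/mol to -3.8 kcal/mol. The count for this class covers 1,477 pairs built from 1,515 reactions: one reaction energy shifts by 0.6 kcal/mol and a pair's difference by 0.3 kcal/mol (median sizes); in eight pairs out of ten the difference changes by 0.6 kcal/mol at most; for the 1,083 pairs that can be ranked in the gas phase, the ranking in the conductor-like model of toluene is the same in 1,015, reversed in none and too close to call in 68; that count includes this pair. Looking ahead to the next pair of this class, estimate the difference in the conductor-like model of toluene by the one in the gas phase; eight times out of ten the two lie within 0.6 kcal/mol; in 1,015 of the 1,083 ranked pairs the lower member stays the same; the 0.3 kcal/mol of a difference compares with 0.6 kcal/mol for a reaction energy on its own: at least double; the accuracy of the continuum model is not what these counts test. In this pair the difference changes by 0.1 kcal/mol, within the rule's 0.6 kcal/mol; in the gas phase as in the conductor-like model of toluene, the lower reaction energy belongs to the phenyl member.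

How often such an estimate holds was counted on some computed cases of the class; for further cases it may hold less often.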